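`COC(=O)C[N+:4](=[CH2:7])[O-:8].N#CC[C:5]#[CH:9]`

Five atoms, C7, N4, O8, C9 and C5, make up the ring of the reacting atoms at the saddle point of the step `COC(=O)C[N+:4](=[CH2:7])[O-:8].N#CC[C:5]#[CH:9]>>COC(=O)C[N:4]1[CH2:7][C:5](CC#N)=[CH:9][O:8]1`. The step drawn here, read from left to right, is a 1,3-dipolar cycloaddition of a nitrone to an alkyne.

In `[CH2:7]=[N+:4]([O-:8])CC(=O)OC`, N4 bears a formal positive charge; it is double-bonded to the methylene carbon C7 and single-bonded to O8, which bears a formal negative charge. N4 also carries a methylene group that leads to the methyl ester. In `[CH:9]#[C:5]CC#N`, the triple bond is terminal: C9 bears a hydrogen, and C5 carries a methylene group with the cyano group on it. Read across the arrow, the drawing demands two new bonds: C7-C5 forms and O8-C9 forms. C7-N4 drops to a single bond, and C5-C9 drops to a double bond. The formal charges are gone in `COC(=O)C[N:4]1[CH2:7][C:5](CC#N)=[CH:9][O:8]1`, a neutral molecule with a five-membered ring. That ring contains N4 and O8 as neighbours, and C5 and C9 are joined by its double bond. The cyano and ester groups stand outside the ring.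

The saddle point and the minima on both sides were optimised at B3LYP-D3(BJ)/def2-SVP, and every other level named below is a single point on those geometries. What barrier does each level give for this saddle point? How far do the levels stand apart, and in which direction? Unless something else is named, barriers are counted from the separated molecules and given in electronic energy, in the gas phase, at B3LYP-D3(BJ)/def2-SVP.

Three other levels stand beside the geometry's own, and their shifts come ahead of the barriers. In electronic energy in the gas phase, the change from B3LYP-D3(BJ)/def2-SVP to B3LYP/6-31G(d)//B3LYP-D3(BJ)/def2-SVP raises the barrier, counted from the separated molecules, by 8.2 kcal/mol. Staying with that basis set, in electronic energy in the gas phase, the change from B3LYP-D3(BJ)/def2-SVP to B3LYP-D3(BJ)/6-31G(d)//B3LYP-D3(BJ)/def2-SVP moves the barrier, counted from the separated molecules, by 1.0 kcal/mol: the two values count as about the same. A further basis set remains, and in electronic energy in the gas phase, the change from B3LYP-D3(BJ)/def2-SVP to B3LYP-D3(BJ)/def2-TZVP//B3LYP-D3(BJ)/def2-SVP raises the barrier, counted from the separated molecules, by 5.4 kcal/mol.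

The barriers themselves now come in the same order of levels. For this saddle point, with the saddle point and the minima on both sides kept as optimised at B3LYP-D3(BJ)/def2-SVP, the barrier in electronic energy above the separated molecules in the gas phase comes to 3.3 kcal/mol at B3LYP-D3(BJ)/def2-SVP, 11.5 kcal/mol at B3LYP/6-31G(d), 2.3 kcal/mol at B3LYP-D3(BJ)/6-31G(d) and 8.7 kcal/mol at B3LYP-D3(BJ)/def2-TZVP.

What of the energy between the two sides of the drawn reaction, taken at the same levels? The geometry's own level assigns the step a reaction energy of -57.3 kcal/mol at B3LYP-D3(BJ)/def2-SVP in the gas phase, in electronic energy, between the separate, relaxed molecules of the two sides. Next in the order comes a reaction energy of -51.0 kcal/mol at B3LYP/6-31G(d)//B3LYP-D3(BJ)/def2-SVP in the gas phase, in electronic energy, between the separate, relaxed molecules of the two sides. The single point after it yields a reaction energy of -60.1 kcal/mol at B3LYP-D3(BJ)/6-31G(d)//B3LYP-D3(BJ)/def2-SVP in the gas phase, in electronic energy, between the separate, relaxed molecules of the two sides. The remaining level gives a reaction energy of -48.9 kcal/mol at B3LYP-D3(BJ)/def2-TZVP//B3LYP-D3(BJ)/def2-SVP in the gas phase, in electronic energy, between the separate, relaxed molecules of the two sides.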